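`O=[C:6]1[O:2][CH2:1][CH:9]=[CH:4][C@@H:8]1C1CC1>>O=[C:6]=[O:2].C1CC1/[CH:8]=[CH:4]\[CH:9]=[CH2:1]`

`O=[C:6]1[O:2][CH2:1][CH:9]=[CH:4][C@H:8]1C(F)F>>O=[C:6]=[O:2].FC(F)/[CH:8]=[CH:4]\[CH:9]=[CH2:1]`

Each of the two reactions drawn here, read from left to right, is a retro-hetero-Diels-Alder loss of carbon dioxide from a 3,6-dihydro-2-pyranone to a diene.

Same in both: the ring skeleton and everything that happens to it. Each starting molecule is a six-membered cyclic ester with one carbon-carbon double bond in the ring. Going round the ring from the carbonyl carbon C6: ring oxygen O2, methylene C1, then C9 and C4 joined by the double bond, then C8, which closes back onto C6. Two bonds break, C8-C6 and C1-O2, in both members. No pair of atoms that starts apart ends up bonded; the rest is a reshuffle of double bonds along the ring atoms. O2-C6 rises to a double bond, C8-C4 rises to a double bond, C9-C1 rises to a double bond, and C4-C9 drops to a single bond. What differs is the one group on C8: a cyclopropyl group in the cyclopropyl member, a difluoromethyl group in the difluoromethyl member. C8 is a reacting atom, one end of the breaking C8-C6 bond, and the group sits directly on it. C6 departs with O2 and its carbonyl oxygen as carbon dioxide, the same product for both members. The other product is a four-carbon diene chain running C1, C9, C4, C8, with C1 as the methylene end and the changed group on C8 at the other end.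

Both levels use one set of geometries, optimised at B3LYP-D3(BJ)/def2-SVP; the numbers compared are electronic energies in the gas phase; both members' barriers are counted from the reactant at its lowest located minimum; two barriers that lie 1.0 kcal/mol or less apart count as too close to call. At B3LYP-D3(BJ)/def2-SVP the calculation gives 43.1 kcal/mol for the cyclopropyl member and 47.8 kcal/mol for the difluoromethyl member, a gap of 4.7 kcal/mol with the cyclopropyl member as the lower. At ωB97M-V/def2-TZVP one finds a barrier of 49.1 kcal/mol for the cyclopropyl member and of 53.3 kcal/mol for the difluoromethyl member: the cyclopropyl member has the lower barrier, by 4.2 kcal/mol. Between B3LYP-D3(BJ)/def2-SVP and ωB97M-V/def2-TZVP the two barriers move by +6.0 kcal/mol (the cyclopropyl member) and +5.5 kcal/mol (the difluoromethyl member): the gap (the difluoromethyl member's barrier less the cyclopropyl member's) goes from +4.7 kcal/mol to +4.2 kcal/mol and so moves by 0.5 kcal/mol. With 387 pairs of 306 reactions of this class counted, a single barrier moves by a median of 5.7 kcal/mol, the gap of a pair by a median of 0.6 kcal/mol, signs left aside; eight of ten gaps stay within 1.3 kcal/mol; among the 267 pairs with a called gap at B3LYP-D3(BJ)/def2-SVP the order is the same at ωB97M-V/def2-TZVP for 226, the other way round for none and too close to call for 41; this pair is one of those counted. Turning to a further pair of the class, the gap at ωB97M-V/def2-TZVP is estimated as the gap at B3LYP-D3(BJ)/def2-SVP, plus or minus 1.3 kcal/mol in eight cases of ten; against a gap's 0.6 kcal/mol, a barrier's own median move is 5.7 kcal/mol: twice as much or more; what is counted is what the change of level does to a pair's gap, not the error of either level. With 0.5 kcal/mol, the move of this pair's gap lies within the allowance of 1.3 kcal/mol; the order of the two holds, with the cyclopropyl member the lower at B3LYP-D3(BJ)/def2-SVP as at ωB97M-V/def2-TZVP.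

How often such an estimate holds was counted on some computed cases of the class; for further cases it may hold less often.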